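Bonds to make and break in `COC(=O)[C:5]1=[C:3](c2cccnc2)[C@@H:6]2O[C@H:2]1[CH:4]=[CH:9]2>>COC(=O)[C:5]#[C:3]c1cccnc1.o1[cH:6][cH:9][cH:4][cH:2]1`: C6-C3 and C2-C5 break, and no pair of atoms that is unbonded on the left ends up bonded on the right. As drawn, from left to right, this step is a retro-Diels-Alder loss of an alkyne from a 7-oxanorbornadiene to a furan. The reactant `COC(=O)[C:5]1=[C:3](c2cccnc2)[C@H:6]2[CH:9]=[CH:4][C@@H:2]1O2` is a bicycle with two bridgehead carbons, C2 and C6, each carrying one hydrogen. Three bridges join them: the ring oxygen, bonded to both; the alkene pair C4 and C9, with C4 on C2 and C9 on C6; and the alkene pair C5 and C3, with C5 on C2 and C3 on C6. C4 and C9 each carry one hydrogen. C5 carries the ester group, a methyl ester attached through its carbonyl carbon. C3 carries a pyridine ring, with one ring carbon between the point of attachment and the nitrogen. Cutting C6-C3 and C2-C5 frees the bridge of C5 and C3 with both of its substituents. That unit is `COC(=O)[C:5]#[C:3]c1cccnc1`, an alkyne: C5-C3, double in the reactant, is a triple bond here, and its two carbons now carry nothing beyond the ester group and the pyridine ring. The other product is `[cH:4]1[cH:9][cH:6]o[cH:2]1`, furan, a five-membered ring of one oxygen and four carbons. Its oxygen is bonded to C2 and C6. C6-C9 rises to a double bond, C4-C2 rises to a double bond, and C9-C4 drops to a single bond. Each reaction energy is taken between the separate, relaxed molecules of the two sides; electronic energies in the gas phase are used throughout; only the level of the energy changes: the geometries are those of B3LYP-D3(BJ)/def2-SVP. This step's reaction energy reads 15.0 kcal/mol at M06-2X/def2-TZVP and 20.1 kcal/mol at ωB97M-V/def2-TZVP: a shift of +5.1 kcal/mol. Among the 242 steps counted for this class, the median shift is +4.5 kcal/mol, with eight of ten between +3.7 kcal/mol and +5.5 kcal/mol; this step, one of those counted, lies inside that span. For a further step of this class, add 4.5 kcal/mol to the value at M06-2X/def2-TZVP, and the result estimates its reaction energy at ωB97M-V/def2-TZVP, usually to within 1.0 kcal/mol (how far the span above reaches from its median); the margin is on the shift between the two levels alone, not on how accurate either level is. For this step the rule yields 15.0 kcal/mol plus 4.5 kcal/mol, that is 19.5 kcal/mol, where ωB97M-V/def2-TZVP gives 20.1 kcal/mol, 0.6 kcal/mol away, inside the margin.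

How often such an estimate holds was counted on some computed cases of the class; for further cases it may hold less often.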